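The question is how high the barrier of this ring opening is, and what number each kind of energy gives for it. In `C[C:8]1=[CH:5][O:1][CH2:2]1>>C[C:8]([CH:5]=[O:1])=[CH2:2]`, a methyl group sits on C8, one hydrogen sits on C5, and C2 is a methylene carbon bonded to O1. The reactant is a four-membered ring of one oxygen and three carbons, and its double bond joins C5 and C8. On the way to the product, O1-C2 breaks, O1-C5 rises to a double bond, C8-C2 rises to a double bond and C5-C8 drops to a single bond.

The step drawn here, read from left to right, is a four-electron ring opening of a 2H-oxete.

From the structures one would expect a step that releases a good deal of energy. The forecaster reasoned that a small ring with a weak carbon-oxygen single bond was traded for a strong carbonyl double bond conjugated with an alkene. The forecaster argued that the weak bond should help the opening. It reasoned that carbonyl character emerging on C5 and O1 should ease the transition state. The forecaster expected a barrier below that of an all-carbon four-membered ring.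

What follows is electronic energy at ωB97M-V/def2-TZVP on geometries from B3LYP-D3(BJ)/def2-SVP in the gas phase wherever nothing else is named, with each barrier counted from the reactant at its lowest located minimum. The starting point of the ladder is a barrier in electronic energy above the reactant at its lowest located minimum at ωB97M-V/def2-TZVP//B3LYP-D3(BJ)/def2-SVP in the gas phase that comes to 30.3 kcal/mol. The blind forecast of 27.0 kcal/mol for the barrier in electronic energy above the reactant at its lowest located minimum at ωB97M-V/def2-TZVP//B3LYP-D3(BJ)/def2-SVP in the gas phase lies 3.3 kcal/mol under the calculated value.

Vibrations enter next, and the first entry is a barrier in electronic energy with zero-point energy above the reactant at its lowest located minimum at ωB97M-V/def2-TZVP//B3LYP-D3(BJ)/def2-SVP in the gas phase that comes to 28.6 kcal/mol. The enthalpy of activation is the heat that must go in, at constant pressure, to take a mole of reactant to the transition state. That quantity stands as a barrier in enthalpy above the reactant at its lowest located minimum at ωB97M-V/def2-TZVP//B3LYP-D3(BJ)/def2-SVP in the gas phase that comes to 28.6 kcal/mol. The next rung brings a barrier in free energy (harmonic, 1 atm) above the reactant at its lowest located minimum at ωB97M-V/def2-TZVP//B3LYP-D3(BJ)/def2-SVP in the gas phase that comes to 28.4 kcal/mol. With the low modes treated apart, the ladder shows a barrier in free energy (low modes after Grimme, 1 atm) above the reactant at its lowest located minimum at ωB97M-V/def2-TZVP//B3LYP-D3(BJ)/def2-SVP in the gas phase that comes to 28.4 kcal/mol. The standard state comes at the top of the ladder, with a barrier in free energy (harmonic, 1 M) above the reactant at its lowest located minimum at ωB97M-V/def2-TZVP//B3LYP-D3(BJ)/def2-SVP in the gas phase that comes to 28.4 kcal/mol. Both treatments applied at once give a barrier in free energy (low modes after Grimme, 1 M) above the reactant at its lowest located minimum at ωB97M-V/def2-TZVP//B3LYP-D3(BJ)/def2-SVP in the gas phase that comes to 28.4 kcal/mol.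

The step leads on to the ring-opened product. The path closes with a reaction energy of -24.9 kcal/mol in electronic energy between the minima at the two ends of the path at ωB97M-V/def2-TZVP//B3LYP-D3(BJ)/def2-SVP in the gas phase. The geometry method alone gives a reaction energy of -27.8 kcal/mol in electronic energy between the minima at the two ends of the path at B3LYP-D3(BJ)/def2-SVP in the gas phase. The third figure for this end of the step is a reaction energy of -28.1 kcal/mol in electronic energy between the separate, relaxed molecules of the two sides at ωB97M-V/def2-TZVP//B3LYP-D3(BJ)/def2-SVP in the gas phase. The blind forecast of -26.0 kcal/mol for the reaction energy in electronic energy between the separate, relaxed molecules of the two sides at ωB97M-V/def2-TZVP//B3LYP-D3(BJ)/def2-SVP in the gas phase lies 2.1 kcal/mol over the calculated value.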